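`CC[CH:6]=[N+:9]=[N-:7].CC(C)[C:4]#[CH:5]>>CC[C@H:6]1[N:9]=[N:7][C:4](C(C)C)=[CH:5]1`

`[CH2:6]=[N+:9]=[N-:7].CC(C)[C:4]#[CH:5]>>CC(C)[C:4]1=[CH:5][CH2:6][N:9]=[N:7]1`

As drawn, from left to right, either reaction is a 1,3-dipolar cycloaddition of a diazo compound to an alkyne.

The alkyne is common to the ethyl member and the hydrogen member: a terminal alkyne whose triple bond C5-C4 carries a hydrogen on C5 and an isopropyl group on C4. The diazo unit is also common, a chain of C6, N9 and N7 with a formal positive charge on the central N9 and a formal negative charge on the terminal N7. In both reactions two bonds form, C6-C5 and N7-C4, and no bond is drawn as breaking. C6-N9 drops to a single bond, and C5-C4 drops to a double bond. The one group that is changed stands on C6, an atom that gains a bond. In the ethyl member the diazo compound is diazopropane, and C6 bears an ethyl group and one hydrogen. In the hydrogen member it is diazomethane, and C6 is a methylene end. Each product is a neutral ring of five atoms, C6, N9, N7, C4 and C5, with a double bond between the two nitrogen atoms and another between C4 and C5. The isopropyl group remains on C4. In the product of the ethyl member, C6 is a stereocentre, drawn as one enantiomer; in that of the hydrogen member, C6 is a ring methylene.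

No structure is optimised anew for the other kind of energy: geometries and harmonic frequencies are those of B3LYP-D3(BJ)/def2-SVP; the level B3LYP-D3(BJ)/def2-SVP and the gas phase hold for every barrier here; gaps of 1.0 kcal/mol or less are left uncalled; either member's barrier starts from the separated molecules; the free energies are for 298.15 K, each molecule taken as an ideal gas at 1 atm; two freely moving molecules have become one body at the saddle point, which trades translation and rotation for vibration, and the free energy counts this trade where the electronic energy does not.

For the ethyl member the barrier in electronic energy is 10.4 kcal/mol, for the hydrogen member it is 13.4 kcal/mol: the ethyl member has the lower one, by 3.0 kcal/mol.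

In free energy the calculation gives 24.2 kcal/mol for the ethyl member and 26.0 kcal/mol for the hydrogen member: the two lie 1.8 kcal/mol apart, and the ethyl member has the lower barrier.

Going from electronic energy to free energy, the barrier of the ethyl member moves by +13.8 kcal/mol, that of the hydrogen member by +12.6 kcal/mol; the gap between the two, counted as the hydrogen member's barrier less the ethyl member's, changes from +3.0 kcal/mol to +1.8 kcal/mol, by 1.2 kcal/mol.

Taking the counted pairs of the class together, 327 pairs of 313 reactions, the sizes of the moves have these medians: 12.8 kcal/mol for a barrier, 0.6 kcal/mol for a gap; for eight of ten gaps the move is 1.1 kcal/mol or less; among the 226 pairs with a called gap in electronic energy the order is the same in free energy for 196, the other way round for none and too close to call for 30; this pair is among those counted.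

As for a further pair of this class, the gap in electronic energy carries over to free energy as it is, within 1.1 kcal/mol in eight cases of ten; the barriers themselves move at least twice as far: 12.8 kcal/mol in the median against 0.6 kcal/mol; none of these numbers says how accurate the harmonic treatment is.

Here the gap moves by 1.2 kcal/mol and so lies beyond the 1.1 kcal/mol that eight of ten keep; and the order stands: the lower barrier is the ethyl member's in electronic energy and in free energy.

How often such an estimate holds was counted on some computed cases of the class; for further cases it may hold less often.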